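In `CC[C:1](C)=[N+:6]=[N-:5].C[C:2](C)=[S:4]>>CC[C@@:1]1(C)[N:6]=[N:5][C:2](C)(C)[S:4]1`, two new bonds have to be made, C1-S4 and N5-C2, and C1-N6 drops to a single bond, as does S4-C2. The step drawn here, read from left to right, is a 1,3-dipolar cycloaddition of a diazo compound to a thiocarbonyl group. Partner A is `CC[C:1](C)=[N+:6]=[N-:5]`, which bears C1, N5 and N6, and partner B is `C[C:2](C)=[S:4]`, which bears C2 and S4. Reading the structures, C1 carries a methyl and an ethyl group, C2 carries two methyl groups, and neither carbon bears a hydrogen. The drawn product holds a ring of five atoms, C1, N6, N5, C2 and S4, and N6 and N5 are drawn doubly bonded on both sides of the arrow. Several questions are open at this point. Is there an intermediate between the two ends of the path? Does either new bond run ahead of the other? Where between reactant and product does the transition state lie? Which partner gives electrons to which?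

The path has a single stage. The saddle point has C1-S4 at 2.54 Å and N5-C2 at 2.24 Å at the transition state. For comparison, the finished ring has C1-S4 measuring 1.86 Å at the product end of the path and N5-C2 measuring 1.48 Å. How far has each bond come? By bond order is meant the Wiberg bond order in the IAO basis, by charge the IAO charge, at B3LYP-D3(BJ)/def2-SVP. On that measure, C1-S4 has covered 27% of the way to its product bond order at the transition state, and N5-C2 has covered 28% of the way to its product bond order. Setting the two new bonds side by side, at the transition state, N5-C2 and C1-S4 are about equally far along. The three remaining bonds of the reacting core have a C1-N6 bond order of 1.33 at the transition state, an S4-C2 bond order of 1.53 and an N6-N5 bond order of 2.24. As for the position on the path, on average the two forming bonds stand at 27% of their change in bond order, and the transition state is early.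

The direction of electron flow comes next. For the frontier orbitals, the gap from the HOMO of partner B to the LUMO of partner A at B3LYP-D3(BJ)/def2-SVP, 4.8 eV, is larger than the gap from the HOMO of partner A to the LUMO of partner B at B3LYP-D3(BJ)/def2-SVP, 3.5 eV. The charges speak to the same question. C1 has a charge of -0.05 e on C1 at the reactant end of the path and a charge of 0.05 e on C1 at the transition state. S4, on the other partner, has a charge of -0.12 e on S4 at the reactant end of the path and a charge of -0.17 e on S4 at the transition state.

What does it cost to bend each partner into shape, and how high is the step as a whole? Barriers are counted from the complex of the two partners; unless something else is named they are given in electronic energy, in the gas phase, at ωB97M-V/def2-TZVP//B3LYP-D3(BJ)/def2-SVP. For the bending, the electronic distortion energy of partner B at B3LYP-D3(BJ)/def2-SVP in the gas phase, 4.8 kcal/mol, is smaller than that of partner A, 11.6 kcal/mol. Set beside these costs is an electronic interaction energy of -19.8 kcal/mol between the two distorted partners at the transition state at B3LYP-D3(BJ)/def2-SVP in the gas phase. The climb itself comes out as a barrier in electronic energy above the complex of the two partners at ωB97M-V/def2-TZVP//B3LYP-D3(BJ)/def2-SVP in the gas phase that comes to 5.4 kcal/mol. Where does the step end? The ring closes the path with a reaction energy in electronic energy between the minima at the two ends of the path at ωB97M-V/def2-TZVP//B3LYP-D3(BJ)/def2-SVP in the gas phase that comes to -34.2 kcal/mol.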